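All the forecaster could see was the drawing of the step: the structures, the bonds that change, the level and the medium. It could see no energy, no distance and no bond order from the calculation. The step as drawn is `COC(=O)[C:2]1=[C:9](F)[CH2:6][S:5](=O)(=O)[CH2:8]1>>COC(=O)[C:2]([C:9](F)=[CH2:6])=[CH2:8].O=[S:5]=O`. As drawn, from left to right, this step is a cheletropic loss of sulfur dioxide from a 3-sulfolene to a diene.

The ring of the reactant has five atoms, one of them sulfur, which carries two oxygens. C2 and C9 share the ring double bond, C2 carries the ester group and C9 carries fluorine. C6 and C8 are the two methylene carbons on either side of sulfur. C6-S5 and C8-S5 break, and sulfur dioxide leaves. C6-C9 rises to a double bond, C2-C8 rises to a double bond, and C9-C2 drops to a single bond.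

The forecaster thought the two bonds to sulfur fairly strong and the help from the cyclic transition state slight. It concluded that these two points should fix the barrier, and that the substituents should change the picture only a little. The forecaster expected the ester group to weaken the ring slightly, and it reasoned that this should take a little off the barrier. For the lengths, the forecaster reasoned, mistakenly, that the ester group on C2 should take up the density developing at C8 as the sulfur departs; C2 is the middle carbon of the allyl unit, so charge at C8 can spread to C9 but not into the ester. Fluorine on C9 was thought to do little for C6. The forecaster expected C8-S5 to be the longer of the two at the saddle point, with both stretched past a normal carbon-sulfur single bond and neither yet severed. The forecaster pictured the diene as partly formed at that point, and it concluded that the transition state would sit near the middle of the path.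

Start with the two bonds to sulfur: the optimised structure has a C6-S5 distance of 1.85 Å at the reactant end of the path and a C8-S5 distance of 1.83 Å. The calculated structure then has a C6-S5 distance of 2.32 Å at the transition state, and the forecast of 2.35 Å for C6-S5 was 0.03 Å too long, which counts as a hit. For the second bond to sulfur, the calculation gives a C8-S5 distance of 2.35 Å. The forecast of 2.55 Å for C8-S5 was 0.20 Å too long.

Lengths alone leave open how much bonding remains. By bond order is meant the Wiberg bond order in the IAO basis, by charge the IAO charge, at B3LYP-D3(BJ)/def2-SVP. The bond order of C6-S5 at the transition state, 0.34, and that of C8-S5, 0.33, are about the same. The three carbon-carbon bonds of the backbone stand at C6-C9 with a bond order of 1.36 at the transition state, C2-C8 with a bond order of 1.38 and C9-C2 with a bond order of 1.35. On sulfur itself, the calculation places 1.93 e on S5 at the reactant end of the path and 1.52 e on S5 at the transition state. At the transition state, C8-S5 and C6-S5 are about equally far along, and along the path C8-S5 and C6-S5 change together. The path runs in one stage. The two breaking bonds have made 57% of their change in bond order on average at the transition state. The blind forecast that the transition state would be central holds: this is a central transition state.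

Now the energies. Unless something else is named, an energy here is a free energy (low modes after Grimme, 1 M) at PBE0-D3(BJ)/def2-SVP on geometries from B3LYP-D3(BJ)/def2-SVP in the gas phase, and a barrier is counted from the minimum at the reactant end of the path. For the balance of the whole step, the calculation records a reaction energy in free energy (low modes after Grimme, 1 M) between the minima at the two ends of the path at PBE0-D3(BJ)/def2-SVP//B3LYP-D3(BJ)/def2-SVP in the gas phase that comes to 9.8 kcal/mol. Two solvents were tried on the climb. Going from the gas phase to the SMD (solvation model based on density) continuum model of acetonitrile at B3LYP-D3(BJ)/def2-SVP, in electronic energy, raises the barrier, counted from the reactant at its lowest located minimum, by 1.5 kcal/mol. Going from the gas phase to the SMD (solvation model based on density) continuum model of toluene at B3LYP-D3(BJ)/def2-SVP, in electronic energy, moves the barrier, counted from the reactant at its lowest located minimum, by 0.9 kcal/mol, which counts as about the same. Last comes the barrier itself. With the saddle point and the minima on both sides kept as optimised at B3LYP-D3(BJ)/def2-SVP, the barrier in free energy (low modes after Grimme, 1 M) above the minimum at the reactant end of the path in the gas phase comes to 17.8 kcal/mol at B3LYP-D3(BJ)/def2-SVP, 31.4 kcal/mol at PBE0-D3(BJ)/def2-TZVP, 31.8 kcal/mol at ωB97M-V/def2-TZVP, 26.8 kcal/mol at ωB97X-D/def2-SVP and 25.7 kcal/mol at PBE0-D3(BJ)/def2-SVP. The blind forecast of 31.0 kcal/mol for the barrier in free energy (low modes after Grimme, 1 M) above the minimum at the reactant end of the path at PBE0-D3(BJ)/def2-SVP//B3LYP-D3(BJ)/def2-SVP in the gas phase was 5.3 kcal/mol too high.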